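Which groups sit at the reacting atoms can be read from the two partners. In the azomethine imine `C[N+:9](=[CH2:2])[N-:8]C(=O)C(F)(F)F`, C2 is a bare methylene end, N9 next to it carries a methyl group and the formal positive charge, and N8 carries a trifluoroacetyl group and the formal negative charge. In the alkene `CS(=O)(=O)/[CH:7]=[CH:4]/C`, C7 bears the methylsulfonyl group and C4 bears a methyl group. The step as drawn is `C[N+:9](=[CH2:2])[N-:8]C(=O)C(F)(F)F.CS(=O)(=O)/[CH:7]=[CH:4]/C>>CS(=O)(=O)[C@@H:7]1[N:8](C(=O)C(F)(F)F)[N:9](C)[CH2:2][C@H:4]1C`. The step drawn here, read from left to right, is a 1,3-dipolar cycloaddition of an azomethine imine to an alkene.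

Two bonds form, C2-C4 and N8-C7. C2-N9 drops to a single bond, and so does C4-C7. The product has a five-membered ring made up of C2, C4, C7, N8 and N9. The saddle point and the minima on both sides were optimised at B3LYP-D3(BJ)/def2-SVP, and the transition state has the exo shape, with the methylsulfonyl group as the reference group. Every other level below is a single point on those geometries. How high is the barrier at the level of the optimisation, what is the reaction energy, and how far do both numbers differ from level to level?

The level here is B3LYP-D3(BJ)/def2-SVP in the gas phase and the kind of energy electronic energy, save where another is named; a barrier is measured from the separated molecules. The calculation yields a barrier of 5.4 kcal/mol at B3LYP-D3(BJ)/def2-SVP in the gas phase, in electronic energy, above the separated molecules. For the overall step, it yields a reaction energy of -45.0 kcal/mol at B3LYP-D3(BJ)/def2-SVP in the gas phase, in electronic energy, between the separate, relaxed molecules of the two sides.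

The first single point keeps the basis set and the parent functional of the optimisation, and it comes with a barrier of 18.9 kcal/mol at B3LYP/def2-SVP//B3LYP-D3(BJ)/def2-SVP in the gas phase, in electronic energy, above the separated molecules. Its counterpart for the overall step is a reaction energy of -32.2 kcal/mol at B3LYP/def2-SVP//B3LYP-D3(BJ)/def2-SVP in the gas phase, in electronic energy, between the separate, relaxed molecules of the two sides. With B3LYP-D3(BJ)/def2-SVP as the reference, B3LYP/def2-SVP//B3LYP-D3(BJ)/def2-SVP gives a barrier, counted from the separated molecules, that is 13.5 kcal/mol higher, in electronic energy in the gas phase.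

Another functional on the same basis set comes with a barrier of 5.5 kcal/mol at PBE0-D3(BJ)/def2-SVP//B3LYP-D3(BJ)/def2-SVP in the gas phase, in electronic energy, above the separated molecules. The overall step there has a reaction energy of -52.4 kcal/mol at PBE0-D3(BJ)/def2-SVP//B3LYP-D3(BJ)/def2-SVP in the gas phase, in electronic energy, between the separate, relaxed molecules of the two sides. With B3LYP-D3(BJ)/def2-SVP as the reference, PBE0-D3(BJ)/def2-SVP//B3LYP-D3(BJ)/def2-SVP moves the barrier, counted from the separated molecules, by no more than 0.1 kcal/mol, which counts as about the same, in electronic energy in the gas phase.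

A third functional then appears with two basis sets. The first pairing comes with a barrier of 11.7 kcal/mol at M06-2X/6-31G(d)//B3LYP-D3(BJ)/def2-SVP in the gas phase, in electronic energy, above the separated molecules, and the overall step has a reaction energy of -46.8 kcal/mol at M06-2X/6-31G(d)//B3LYP-D3(BJ)/def2-SVP in the gas phase, in electronic energy, between the separate, relaxed molecules of the two sides. With B3LYP-D3(BJ)/def2-SVP as the reference, M06-2X/6-31G(d)//B3LYP-D3(BJ)/def2-SVP gives a barrier, counted from the separated molecules, that is 6.3 kcal/mol higher, in electronic energy in the gas phase. The second pairing comes with a barrier of 13.3 kcal/mol at M06-2X/6-311+G(d,p)//B3LYP-D3(BJ)/def2-SVP in the gas phase, in electronic energy, above the separated molecules, and the overall step has a reaction energy of -42.2 kcal/mol at M06-2X/6-311+G(d,p)//B3LYP-D3(BJ)/def2-SVP in the gas phase, in electronic energy, between the separate, relaxed molecules of the two sides. With B3LYP-D3(BJ)/def2-SVP as the reference, M06-2X/6-311+G(d,p)//B3LYP-D3(BJ)/def2-SVP gives a barrier, counted from the separated molecules, that is 7.9 kcal/mol higher, in electronic energy in the gas phase.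

One functional remains, on that second basis set, with a barrier of 14.3 kcal/mol at ωB97X-D/6-311+G(d,p)//B3LYP-D3(BJ)/def2-SVP in the gas phase, in electronic energy, above the separated molecules. For the overall step it comes with a reaction energy of -42.1 kcal/mol at ωB97X-D/6-311+G(d,p)//B3LYP-D3(BJ)/def2-SVP in the gas phase, in electronic energy, between the separate, relaxed molecules of the two sides. With B3LYP-D3(BJ)/def2-SVP as the reference, ωB97X-D/6-311+G(d,p)//B3LYP-D3(BJ)/def2-SVP gives a barrier, counted from the separated molecules, that is 8.9 kcal/mol higher, in electronic energy in the gas phase.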